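Two bonds have to be made in `CC(=O)Oc1cccc([C:9]#[N+:1][S-:7])c1.C[CH:2]=[CH2:5]>>CC(=O)Oc1cccc([C:9]2=[N:1][S:7][C@H:2](C)[CH2:5]2)c1`: C9-C5 and S7-C2. No bond is lost outright, but two bonds give up order: C9-N1 drops to a double bond, and C5-C2 drops to a single bond. The left-hand partner is a nitrile sulfide, a chain of three atoms, C9, N1 and S7, with a formal positive charge on N1 and a formal negative charge on S7. C9 carries a benzene ring, and the oxygen of an acetate ester stands meta to C9 on that ring. The ester group holds no labelled atom and is the same on both sides of the arrow. The right-hand partner is propene, whose double bond joins C2, which bears the methyl group, to the methylene end C5.

Read atom by atom, the drawing gives the change at each centre. C9 starts with two neighbours, the ring carbon and N1, and ends with three, the third being C5. S7 starts as a chain end with N1 as its one neighbour and ends between N1 and C2. C5 gains C9 as a neighbour, and C2 gains S7 while keeping its methyl group and its hydrogen. N1 forms no new bond: it stays between C9 and S7, and the nitrogen-sulfur bond is single on both sides as drawn. The formal charges on N1 and S7 are gone in the product, which is drawn neutral. The product holds a five-membered ring of C9, N1, S7, C2 and C5. The pairing of the ends is fixed by the drawing: C9 meets the methylene end and S7 meets the carbon with the methyl group, so the methyl group stands on the ring carbon next to sulfur. C2 is a stereocentre in the product as drawn. The question for this step is the height of its barrier.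

Energies are electronic, at B3LYP-D3(BJ)/def2-SVP; the barrier is counted from the complex of the two partners; each number in a solvent rests on single points at the gas-phase geometries and is set against the gas phase; 0.5 kcal/mol or less counts as about the same. For this step the calculation finds a barrier of 12.7 kcal/mol in the gas phase. With the conductor-like model, acetonitrile raises the barrier by 1.0 kcal/mol; toluene raises it by 0.5 kcal/mol: the second counts as about the same as in the gas phase. With SMD, acetonitrile raises the barrier by 0.9 kcal/mol; toluene raises it by 0.3 kcal/mol: the second counts as about the same as in the gas phase. Which of the two continuum models is used, the conductor-like one or SMD, moves the barrier by no more than 0.5 kcal/mol for either solvent. The charges are IAO charges. The labelled atoms are C9, N1 and S7 of the nitrile sulfide and C2 and C5 of propene; at them C9-C5 and S7-C2 form, C9-N1 drops to a double bond and C5-C2 drops to a single bond. The labelled atoms bear about as much charge, whatever its sign, at the transition state as at the reactant end of the path. Take 100 steps computed alike whose labelled atoms bear about as much charge, signs aside, at the transition state: acetonitrile in the conductor-like model lowers the barrier in 46 of them, leaves it about the same in 36 and raises it in 18; this step is among the 18 with the higher barrier; in SMD acetonitrile raises this step's barrier.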